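In the ether `CC(=O)N(C)[c:9]1c[c:2]([O:7][CH2:6][CH:12]=[CH2:1])[cH:11][cH:8][cH:4]1`, ring atom C2 carries O7, and O7 carries the allyl chain of C6, C12 and C1, with C1 as its terminal methylene. Ring atom C11, next to C2, bears only a hydrogen, and C9, across the ring from C11, bears the nitrogen of an amide group with one methyl and one acetyl substituent. The product as drawn is `CC(=O)N(C)[C:9]1=C[C:2](=[O:7])[C@H:11]([CH2:1][CH:12]=[CH2:6])[CH:8]=[CH:4]1`. The step drawn here, read from left to right, is a Claisen-type [3,3]-sigmatropic rearrangement of an allyl vinyl or allyl aryl ether, sulfide or amine. Reading the two drawings against each other, C11-C1 forms and O7-C6 breaks in the same step. C2-O7 rises to a double bond, C6-C12 rises to a double bond, and C12-C1 drops to a single bond. Inside the ring, C11-C2 drops to a single bond, C11-C8 drops to a single bond, C8-C4 rises to a double bond, and C4-C9 drops to a single bond. C11 keeps its hydrogen and now holds the allyl chain. At the saddle point, the six atoms of the ring in which the bonds form and break lie roughly as in the chair form of cyclohexane.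

How high is that saddle point, and which number deserves the name of barrier? Does the answer move with the kind of energy, and from where is the count made?

A convention is needed here: unless the sentence names something else, read every energy as electronic energy at ωB97M-V/def2-TZVP on geometries from B3LYP-D3(BJ)/def2-SVP in the gas phase and every barrier as measured from the reactant at its lowest located minimum. On this footing the rearrangement has a barrier of 41.0 kcal/mol in electronic energy above the reactant at its lowest located minimum at ωB97M-V/def2-TZVP//B3LYP-D3(BJ)/def2-SVP in the gas phase. The next kind of energy brings in the vibrational ground state, and the calculation gives a barrier of 39.7 kcal/mol in electronic energy with zero-point energy above the reactant at its lowest located minimum at ωB97M-V/def2-TZVP//B3LYP-D3(BJ)/def2-SVP in the gas phase. Enthalpy comes next, with a barrier of 39.3 kcal/mol in enthalpy above the reactant at its lowest located minimum at ωB97M-V/def2-TZVP//B3LYP-D3(BJ)/def2-SVP in the gas phase. For the geometry level alone, the barrier, counted from the reactant at its lowest located minimum, falls by 1.7 kcal/mol when enthalpy takes the place of electronic energy at B3LYP-D3(BJ)/def2-SVP in the gas phase.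

The free energy of activation is the difference in Gibbs energy between the transition state and the starting state, the quantity that enters a rate. The ether then faces a barrier of 40.9 kcal/mol in free energy (harmonic, 1 atm) above the reactant at its lowest located minimum at ωB97M-V/def2-TZVP//B3LYP-D3(BJ)/def2-SVP in the gas phase. The treatment of the low modes is a further setting, and it brings a barrier of 40.4 kcal/mol in free energy (low modes after Grimme, 1 atm) above the reactant at its lowest located minimum at ωB97M-V/def2-TZVP//B3LYP-D3(BJ)/def2-SVP in the gas phase. The standard state is the last setting, with a barrier of 40.9 kcal/mol in free energy (harmonic, 1 M) above the reactant at its lowest located minimum at ωB97M-V/def2-TZVP//B3LYP-D3(BJ)/def2-SVP in the gas phase and a barrier of 40.4 kcal/mol in free energy (low modes after Grimme, 1 M) above the reactant at its lowest located minimum at ωB97M-V/def2-TZVP//B3LYP-D3(BJ)/def2-SVP in the gas phase.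

What of the zero itself? The minimum at the reactant end of the path is a starting point of its own, and the count from it comes out as a barrier of 41.0 kcal/mol in electronic energy above the minimum at the reactant end of the path at ωB97M-V/def2-TZVP//B3LYP-D3(BJ)/def2-SVP in the gas phase.

Where does the step lead? The step has a reaction energy that comes to 12.1 kcal/mol in electronic energy between the minima at the two ends of the path at B3LYP-D3(BJ)/def2-SVP in the gas phase. The step has a reaction energy that comes to 10.8 kcal/mol in electronic energy between the minima at the two ends of the path at ωB97M-V/def2-TZVP//B3LYP-D3(BJ)/def2-SVP in the gas phase.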